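How high is the barrier of the step `Cc1cc(-c2ccccn2)c[n:5][c:1]1[N:7]=[N+:2]=[N-:4]>>Cc1cc(-c2ccccn2)c[n:5]2[c:1]1[n:7][n:2][n:4]2`, and what does its transition state look like?

As drawn, from left to right, this step is an azide-tetrazole ring closure.

The forecaster reasoned from the structures, the bonds that change, the level and the medium; it reasoned with no number of the calculation before it. The azide chain N7, N2, N4 hangs on C1, and N5 is the ring nitrogen next to C1. N4 is the free end of the chain, so joining it to N5 closes a five-membered ring of C1, N7, N2, N4 and N5. A methyl group stands on the other ring carbon next to C1, and a pyridyl group stands on the ring carbon opposite C1.

The forecaster reasoned that the closure would behave like a pericyclic ring closure. It judged that the approach would be governed by how easily the azide can bend and how nucleophilic N5 is. The forecaster expected the methyl group to push the azide chain toward N5 and to help slightly. It thought that the pyridyl group would slightly reduce the lone-pair availability on N5, and it judged that the two effects would roughly cancel. The forecaster concluded that the barrier would have the usual height for closures of this type. It expected the forming bond to be partly formed at the transition state, at a distance close to the midpoint of its change. The forecaster assumed that neither form would be strongly favored, and it therefore expected the transition state to sit near the middle of the path.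

Now the answer. For the energies that come, here the level is ωB97M-V/def2-TZVP//B3LYP-D3(BJ)/def2-SVP in the gas phase, energies are told in free energy (low modes after Grimme, 1 atm) and a barrier is measured from the reactant at its lowest located minimum, save where something else is named. The calculation locates a saddle point with a single imaginary frequency of 255i cm-1, and the path runs in one stage. The climb to this saddle point comes out as a barrier of 19.5 kcal/mol in free energy (low modes after Grimme, 1 atm) above the reactant at its lowest located minimum at ωB97M-V/def2-TZVP//B3LYP-D3(BJ)/def2-SVP in the gas phase. The blind forecast of 22.0 kcal/mol for the barrier in free energy (low modes after Grimme, 1 atm) above the reactant at its lowest located minimum at ωB97M-V/def2-TZVP//B3LYP-D3(BJ)/def2-SVP in the gas phase was 2.5 kcal/mol too high. The closure as a whole comes to a reaction energy of -3.8 kcal/mol in free energy (low modes after Grimme, 1 atm) between the reactant and the product, each at its lowest located minimum at ωB97M-V/def2-TZVP//B3LYP-D3(BJ)/def2-SVP in the gas phase.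

The new bond is the next question. In the closed ring the calculation places N5-N4 at 1.36 Å at the product end of the path, and the saddle point has N5-N4 at 1.99 Å at the transition state. The forecast of 2.05 Å for N5-N4 was 0.06 Å too long, which counts as a hit.

What remains is the electronic side of the closure. For this, the bond orders are of Wiberg's kind, in the IAO basis and the charges are IAO charges, at B3LYP-D3(BJ)/def2-SVP. One end of the new bond has a charge of -0.31 e on N5 at the reactant end of the path and a charge of -0.18 e on N5 at the transition state. The other end has a charge of -0.13 e on N4 at the reactant end of the path and a charge of -0.07 e on N4 at the transition state. The optimised saddle point carries an N5-N4 bond order of 0.44, beside a C1-N7 bond order of 1.18 and an N2-N4 bond order of 2.10. N5-N4 has covered 36% of the way to its product bond order. The blind forecast that the transition state would be central does not hold: this is an early transition state.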